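Draw the two compounds side by side: the methoxy member `CO[C:9]1=[C:8](Cl)[CH2:6][O:7][C:4](=O)[CH2:2]1` and the formyl member `O=C[C:9]1=[C:8](Cl)[CH2:6][O:7][C:4](=O)[CH2:2]1`. Both have a six-membered ring with one ring oxygen and an ester group built into it. Walk round the ring and the atoms come in a fixed sequence. C2 is a methylene next to the carbonyl carbon C4, C4 is joined to the ring oxygen O7, O7 is joined to the methylene C6, and C6 is joined to C8, which carries chlorine. C8 is double-bonded to C9, and C9 closes the ring back to C2. The one group that differs sits on C9, in the methoxy member through its oxygen and in the formyl member through its carbon.

The step in question, drawn here for the methoxy member, is `CO[C:9]1=[C:8](Cl)[CH2:6][O:7][C:4](=O)[CH2:2]1>>CO[C:9]([C:8](Cl)=[CH2:6])=[CH2:2].O=[C:4]=[O:7]`. C2-C4 and C6-O7 break, carbon dioxide leaves, and a diene remains: `[CH2:6]=[C:8](Cl)[C:9](=[CH2:2])OC` from one member and `[CH2:6]=[C:8](Cl)[C:9](=[CH2:2])C=O` from the other. C2-C9, C8-C6 and C4-O7 rise to double bonds, and C9-C8 drops to a single bond. The varied group therefore stands directly next to C2, an atom that loses a bond.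

The forecaster reasoned that the fragment C6-C8-C9 would carry partial positive charge as the carbon-oxygen bond parted. It reasoned that a methoxy group on C9 would spread that charge onto its ether oxygen and that a formyl group would withdraw density from the same fragment. The forecaster argued that the extra conjugation of the formyl group in the diene would be felt only partly at the transition state. The forecaster concluded that the methoxy member would have the lower barrier and guessed a figure for the gap.

Unless something else is named, an energy here is an electronic energy at ωB97M-V/def2-TZVP on geometries from B3LYP-D3(BJ)/def2-SVP in the gas phase, and a barrier is counted from the reactant at its lowest located minimum. On the order of the two members: the blind forecast that the methoxy member would have the lower barrier holds: the barrier in electronic energy above the reactant at its lowest located minimum at ωB97M-V/def2-TZVP//B3LYP-D3(BJ)/def2-SVP in the gas phase for the methoxy member, 35.8 kcal/mol, is lower than that for the formyl member, 53.1 kcal/mol. As for the size of the gap, the blind forecast of 3.0 kcal/mol for the gap by which the methoxy member would lie below the other, both barriers taken in electronic energy above the reactant at its lowest located minimum at ωB97M-V/def2-TZVP//B3LYP-D3(BJ)/def2-SVP in the gas phase, came out 14.3 kcal/mol too small. Going from the methoxy member to the formyl member, the barrier in electronic energy above the reactant at its lowest located minimum at ωB97M-V/def2-TZVP//B3LYP-D3(BJ)/def2-SVP in the gas phase of the formyl member lies 17.3 kcal/mol above that of the methoxy member. Beside that stands a second pair of numbers: the barrier in electronic energy above the reactant at its lowest located minimum at B3LYP-D3(BJ)/def2-SVP in the gas phase for the formyl member, 47.2 kcal/mol, is higher than that for the methoxy member, 32.5 kcal/mol.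

Now the two transition states, one bond at a time. The group on C9 stands next to C2, and the bond to ask about now is C2-C4. In the optimised structures, C2-C4 at the transition state of the formyl member, 1.80 Å, is longer than that bond at the transition state of the methoxy member, 1.68 Å. The other breaking bond lies across the ring. For it, C6-O7 at the transition state of the methoxy member, 2.19 Å, is longer than that bond at the transition state of the formyl member, 2.15 Å.

Lengths alone leave open how far each bond has changed, and for that the measure is bond order: by bond order is meant the Wiberg bond order in the IAO basis, at B3LYP-D3(BJ)/def2-SVP. On that measure, the mean share of their change in bond order that the two breaking bonds have made at the transition state of the formyl member, 54%, is larger than that at the transition state of the methoxy member, 47%. The position along the path comes out in one clause: the transition state is central in both members. Each member's two bonds can also be set against each other. Here C6-O7 is further along than C2-C4 at the transition state of the methoxy member, and C6-O7 is further along than C2-C4 at the transition state of the formyl member. On how evenly C2-C4 and C6-O7 change, the synchronicity at the transition state of the methoxy member, 0.53, is smaller than that at the transition state of the formyl member, 0.74.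

Both members end at a diene and carbon dioxide. For these end points, the reaction energy in electronic energy between the separate, relaxed molecules of the two sides at ωB97M-V/def2-TZVP//B3LYP-D3(BJ)/def2-SVP in the gas phase for the methoxy member, -3.0 kcal/mol, is lower than that for the formyl member, 1.7 kcal/mol.

Does the C2-C4 distance at the transition state go along with the barrier here?

In this pair the lower barrier in electronic energy above the reactant at its lowest located minimum at ωB97M-V/def2-TZVP//B3LYP-D3(BJ)/def2-SVP in the gas phase goes with the shorter C2-C4 distance at the transition state.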